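What exactly changes in this ring when it gives up dihydrogen, and how high is the barrier for that step? Begin with the groups on and next to the reacting atoms in the drawing: `C[C:8]1=[C:3](c2ccccn2)[CH2:7][CH:10]=[CH:1][CH2:4]1>>C[c:8]1[c:3](-c2ccccn2)[cH:7][cH:10][cH:1][cH:4]1.[H][H]`. The step drawn here, read from left to right, is a loss of dihydrogen from a cyclohexa-1,4-diene to an arene. The reactant `C[C:8]1=[C:3](c2ccccn2)[CH2:7][CH:10]=[CH:1][CH2:4]1` is a six-membered carbon ring with two methylene carbons, C7 and C4. C7 carries H7, C4 carries H4, and each carries one further hydrogen. Next to C7 stands C3, which bears a pyridyl group joined through the ring carbon beside the pyridine nitrogen. Next to C4 stands C8, which bears a methyl group. C3 and C8 share one ring double bond. C10 and C1, which carry one hydrogen each, share the other. C10 is bonded to C7, and C1 is bonded to C4. The bonds that break are H7-C7 and C4-H4. H7 and H4 then bond to each other and leave as dihydrogen, `[H][H]`. What is new in `C[c:8]1[cH:4][cH:1][cH:10][cH:7][c:3]1-c1ccccn1` is a benzene ring, and C7 and C4 each now bear one hydrogen. Counted from the reactant at its lowest located minimum: electronic energies, gas phase, geometries from B3LYP-D3(BJ)/def2-SVP throughout. 49.4 kcal/mol at M06-2X/def2-TZVP, 48.8 kcal/mol at ωB97M-V/def2-TZVP: this step's barrier moves by -0.6 kcal/mol between the two. That move has a median of -0.8 kcal/mol in its class (100 steps computed alike) and runs from -1.0 kcal/mol to -0.4 kcal/mol in eight of ten: this step lies inside that span. What carries over to a next step computed alike is the barrier at M06-2X/def2-TZVP plus the class's median, with an allowance of 0.4 kcal/mol, as an estimate of the barrier at ωB97M-V/def2-TZVP: of the steps counted, eight of ten or more bear that out. Left as it stands, this step's 49.4 kcal/mol at M06-2X/def2-TZVP lies 0.6 kcal/mol from its barrier at ωB97M-V/def2-TZVP; adding the median gives 48.6 kcal/mol and leaves 0.2 kcal/mol: within the allowance. The 100 steps counted do not include this step.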